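A: On the left of `C[S@:2](=[O:8])[C:5]1([CH2:3]c2ccccc2)CCC1>>C[S:2][OH:8].c1ccc([CH:3]=[C:5]2CCC2)cc1`, S2 carries a methyl group and O8 and stands on C5, and C3, next to C5, bears a phenyl group and H3.

B: What else is attached to that sulfur-bearing carbon?

A: It belongs to a saturated ring. That ring has four carbons.

B: Which bonds have to change on the way to the right side?

A: H3-O8 forms, H3-C3 breaks and C5-S2 breaks, while C3-C5 rises to a double bond and S2-O8 drops to a single bond. The sulfur keeps its methyl group and leaves with O8 and H3 as one product, and the phenyl-bearing alkene is the other. As drawn, from left to right, this step is a sulfoxide syn elimination.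

B: How high is the barrier for this, and from which point do we count it?

A: Let us fix the setting. The setting, unless another is named: electronic energy, ωB97M-V/def2-TZVP//B3LYP-D3(BJ)/def2-SVP, the gas phase, with a barrier measured from the reactant at its lowest located minimum. For this step the calculation finds a 35.1 kcal/mol barrier at ωB97M-V/def2-TZVP//B3LYP-D3(BJ)/def2-SVP in the gas phase, in electronic energy, above the reactant at its lowest located minimum.

B: From which other point can the count start?

A: The minimum at the reactant end of the path is a starting point of its own. The same saddle point then carries a 33.7 kcal/mol barrier at ωB97M-V/def2-TZVP//B3LYP-D3(BJ)/def2-SVP in the gas phase, in electronic energy, above the minimum at the reactant end of the path.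

B: Now the level. What do the same structures give when the energy is recomputed?

A: One set of structures, the saddle point and the minima on both sides as optimised at B3LYP-D3(BJ)/def2-SVP, gives a barrier in electronic energy above the reactant at its lowest located minimum in the gas phase of 23.8 kcal/mol at B3LYP-D3(BJ)/def2-SVP, 29.5 kcal/mol at B3LYP-D3(BJ)/def2-TZVP, 29.8 kcal/mol at M06-2X/6-311+G(d,p), 33.7 kcal/mol at M06-2X/def2-TZVP and 35.1 kcal/mol at ωB97M-V/def2-TZVP.

B: And how does each entry stand against the level of the geometry?

A: Take them in turn. From B3LYP-D3(BJ)/def2-SVP to B3LYP-D3(BJ)/def2-TZVP//B3LYP-D3(BJ)/def2-SVP the barrier, counted from the reactant at its lowest located minimum, rises by 5.7 kcal/mol; both barriers are in electronic energy in the gas phase. Next in line, from B3LYP-D3(BJ)/def2-SVP to M06-2X/6-311+G(d,p)//B3LYP-D3(BJ)/def2-SVP the barrier, counted from the reactant at its lowest located minimum, rises by 6.0 kcal/mol; both barriers are in electronic energy in the gas phase. Third in the series, from B3LYP-D3(BJ)/def2-SVP to M06-2X/def2-TZVP//B3LYP-D3(BJ)/def2-SVP the barrier, counted from the reactant at its lowest located minimum, rises by 9.9 kcal/mol; both barriers are in electronic energy in the gas phase.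

B: What happens to the barrier once a continuum solvent surrounds the molecule?

A: Two solvents were tried, each with two models. For the first solvent, the barrier, counted from the reactant at its lowest located minimum, rises by 2.3 kcal/mol on the way from the gas phase into a conductor-like polarizable continuum model of acetonitrile, at B3LYP-D3(BJ)/def2-SVP, in electronic energy, and the barrier, counted from the reactant at its lowest located minimum, rises by 1.2 kcal/mol on the way from the gas phase into the SMD (solvation model based on density) continuum model of acetonitrile, at B3LYP-D3(BJ)/def2-SVP, in electronic energy. For the second solvent, the barrier, counted from the reactant at its lowest located minimum, rises by 1.2 kcal/mol on the way from the gas phase into a conductor-like polarizable continuum model of toluene, at B3LYP-D3(BJ)/def2-SVP, in electronic energy, and the barrier, counted from the reactant at its lowest located minimum, moves by 0.2 kcal/mol on the way from the gas phase into the SMD (solvation model based on density) continuum model of toluene, at B3LYP-D3(BJ)/def2-SVP, in electronic energy: the two values count as about the same.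

B: Where does the step lead?

A: The step has a reaction energy of -2.3 kcal/mol at B3LYP-D3(BJ)/def2-SVP in the gas phase, in electronic energy, between the minima at the two ends of the path. The path shows a reaction energy of 7.9 kcal/mol at ωB97M-V/def2-TZVP//B3LYP-D3(BJ)/def2-SVP in the gas phase, in electronic energy, between the minima at the two ends of the path.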